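Bonds to make and break in `CCC[N:1]1[CH2:3][CH2:2][C:4]1=O>>CCC[N:1]=[C:4]=O.[CH2:3]=[CH2:2]`: C2-C4 and C3-N1 have to break, and no two atoms that stand apart in the reactant end up joined. As drawn, from left to right, this step is a [2+2] cycloreversion of a beta-lactam to an alkene and an isocyanate. Start with the reactant: a four-membered ring, with N1 joined to C3 and C4, and C2 joined to C3 and C4. N1 carries the propyl chain, C4 carries the carbonyl oxygen, and C2 and C3 are methylene carbons with two hydrogens each. Losing C2-C4 and C3-N1 takes the ring apart into two molecules. C2-C3 rises to a double bond, and that is the alkene. N1-C4 rises to a double bond, and C4 now bears one double bond to N1 and one to oxygen: the isocyanate. Both barriers start from the reactant at its lowest located minimum; B3LYP-D3(BJ)/def2-SVP, gas phase, is the level of geometries, harmonic frequencies and energies alike; in this class one molecule passes through the saddle point. A barrier with zero-point energy is the electronic barrier plus the change in the energy that vibrations retain at absolute zero. The electronic barrier of this step, 59.3 kcal/mol, becomes 55.8 kcal/mol with zero-point energy: the correction amounts to -3.5 kcal/mol. Over 46 counted steps of the class: a median correction of -3.3 kcal/mol, -3.5 kcal/mol to -2.5 kcal/mol for four in five; this step's correction lies at the lower end of that range. Once 3.3 kcal/mol was taken off, the electronic barrier came within the margin, 0.8 kcal/mol, of the barrier with zero-point energy in at least four of five counted steps; estimate a further step likewise. Here: 56.0 kcal/mol with the median correction, 55.8 kcal/mol by the calculation: 0.2 kcal/mol apart, inside the margin.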